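In `[H]/N=[C:8](\C(C)=O)[C:4]([NH2:7])=[O:6]`, the imine carbon C8 bears the imine nitrogen with its hydrogen, an acetyl group and the amide carbon C4; C4 bears the carbonyl oxygen O6 and the amino nitrogen N7, which carries two hydrogens. The reaction as drawn is `[H]/N=[C:8](\C(C)=O)[C:4](=[O:6])[NH2:7]>>[O+:6]#[C-:4].[H]/N=[C:8](\C(C)=O)[NH2:7]`. In this step a carbon-nitrogen bond forms, a carbon-carbon bond breaks, a carbon-nitrogen bond breaks and a carbon-oxygen double bond becomes a triple bond; the steps of its class, steps that start from one molecule, taken from a public data set and computed anew, all share this pattern of bonds between the same elements. Of a structure only the changing bonds, and which of them have an atom in common, decide on membership; 10 non-hydrogen atoms is the largest member's size. The reactant is a single open-chain molecule of eight non-hydrogen atoms, and the two products are separate molecules. The bonds that change all lie at the amide group and its point of attachment. C4-C8 breaks, which cuts the amide carbon from the chain, and C4-N7 breaks, which parts that carbon from its amino nitrogen. C8-N7 forms, which joins this nitrogen to the imine carbon. These three bonds link C4, C8 and N7 pairwise, and at the saddle point those three atoms form a ring, with O6 outside it. The carbon C4 ends with O6 as its sole neighbour, in the carbon monoxide `[C-:4]#[O+:6]`, drawn with a formal negative charge on C4 and a formal positive charge on O6. New in the second product, `[H]/N=[C:8](/[NH2:7])C(C)=O`, is the amino nitrogen N7 on C8, at the position that C4 held in the reactant; C8 is now an amidine carbon.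
Measured from the minimum at the reactant end of the path, the two barriers share one level, B3LYP-D3(BJ)/def2-SVP in the gas phase, which also gave geometries and harmonic frequencies; in this class one molecule passes through the saddle point. A barrier with zero-point energy is the electronic barrier plus the change in the energy that vibrations retain at absolute zero. A correction of -3.6 kcal/mol leads from this step's barrier of 94.2 kcal/mol in electronic energy to 90.6 kcal/mol with zero-point energy. In the 61 steps counted for this class the median correction is -3.0 kcal/mol, four in five from -3.6 kcal/mol to -2.3 kcal/mol; this step's correction lies at the lower end of that range. To estimate a further step of this class, take 3.0 kcal/mol off its electronic barrier and expect to be within 0.7 kcal/mol, as for at least four in five counted steps. What the median correction gives here, 91.2 kcal/mol, misses the computed 90.6 kcal/mol by 0.6 kcal/mol: inside the margin.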